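`FC(F)(F)[C:6]#[N+:3][S-:8].CC(=O)[C:1]#[CH:9]`

C6-C1 and S8-C9 are the bonds to be made in `FC(F)(F)[C:6]#[N+:3][S-:8].CC(=O)[C:1]#[CH:9]>>CC(=O)[c:1]1[c:6](C(F)(F)F)[n:3][s:8][cH:9]1`. The step drawn here, read from left to right, is a 1,3-dipolar cycloaddition of a nitrile sulfide to an alkyne. The nitrile sulfide `FC(F)(F)[C:6]#[N+:3][S-:8]` is a chain of three heavy atoms, C6, N3 and S8, with a triple bond C6-N3, a formal positive charge on N3 and a formal negative charge on S8. A trifluoromethyl group stands on C6. Its partner `[CH:9]#[C:1]C(C)=O` is a terminal alkyne with the triple bond C1-C9; an acetyl group stands on C1, and C9 carries the terminal hydrogen. One molecule stands on the product side, `CC(=O)[c:1]1[cH:9][s:8][n:3][c:6]1C(F)(F)F`, an isothiazole: a five-membered ring of one sulfur, one nitrogen and three carbons. The new bond C6-C1 links the carbon bearing the trifluoromethyl group to the carbon bearing the acetyl group, and these two groups stand on adjacent ring atoms. The new bond S8-C9 closes the ring at its other end, joining the sulfur to the hydrogen-bearing carbon. The product carries no formal charge. Nothing is drawn as breaking outright: in the Kekulé form of the ring, C6-N3 and C1-C9 are double bonds, where the reactant side shows triple bonds. Throughout this class two molecules become one; both reaction energies are differences between the separate, relaxed molecules of the two sides, product side less reactant side; everything here is at B3LYP-D3(BJ)/def2-SVP in the gas phase, the geometries and harmonic frequencies too. The electronic reaction energy of this step, -93.0 kcal/mol, becomes -88.3 kcal/mol with zero-point energy: the correction amounts to +4.7 kcal/mol. Zero-point energy is what vibrations hold even at absolute zero; two molecules end as one, so free motion has turned into further vibrations, and the product side holds more zero-point energy. Leaving the class aside and counting all 22,029 computed steps in which two molecules become one, none larger than 28 non-hydrogen atoms, around a median of +4.5 kcal/mol, four in five of the corrections lie from +3.4 kcal/mol to +5.6 kcal/mol; for a similar step of a class not counted here: add 4.5 kcal/mol to its electronic reaction energy; margin 1.1 kcal/mol. That count is mostly of cycloadditions, though, and a whole class of any kind can lie outside its margin. Narrowed to this class (396 counted steps) the median correction is +4.1 kcal/mol and four in five fall between +3.6 kcal/mol and +4.8 kcal/mol; this step lies inside that range. For a further step of the class: add 4.1 kcal/mol to its electronic reaction energy to obtain the one with zero-point energy; margin 0.7 kcal/mol, that range's farthest reach from its median; the margins told here describe the correction's spread, not the reaction energy's accuracy. On this step, by the count of molecules alone, -93.0 kcal/mol plus 4.5 kcal/mol gives -88.5 kcal/mol, 0.2 kcal/mol from the computed -88.3 kcal/mol: inside the count's margin of 1.1 kcal/mol. The class's rule, worked likewise: -93.0 kcal/mol plus 4.1 kcal/mol gives -88.9 kcal/mol, 0.6 kcal/mol from the computed -88.3 kcal/mol, inside the class's margin of 0.7 kcal/mol; here the coarser rule comes nearer.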